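A forecaster shown only `F/C=C/[CH:5]=[CH:2]\[CH:6]=[C:4](\Cl)[CH3:8]>>F/C=C/[CH2:5]/[CH:2]=[CH:6]\[C:4](Cl)=[CH2:8]` would look first at the hydrogen H8 on the methyl carbon C8, at the far end of a chain of five carbons from C5. As drawn, from left to right, this step is a [1,5]-sigmatropic hydrogen shift.

The labels fix the chain. C8 is bonded to C4, which also bears the chlorine; C4 is bonded to C6, C6 to C2 and C2 to C5, and the alkene that carries fluorine hangs on C5. In the reactant, C4-C6 and C2-C5 are drawn double. In the same step H8-C5 forms and H8-C8 breaks, C8-C4 rises to a double bond, C6-C2 rises to a double bond, C4-C6 drops to a single bond and C2-C5 drops to a single bond. The alkene that carries fluorine is drawn alike on both sides, and the chlorine stays on C4.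

The forecaster pictured a cyclic array of the five carbons and the migrating hydrogen. The forecaster reasoned that the barrier would come from the hydrogen travelling with partial bonds to two carbons while the pi system is disrupted. The forecaster judged the reactant to be a fully conjugated triene, and it judged the product to be a skipped system. The step should therefore lose some conjugation and should cost energy overall. That cost should push the barrier slightly above the value for the parent shift. The forecaster judged the chlorine and the fluorine to be spectators that would do little for the cyclic transition state. The forecaster expected the transition state to move somewhat toward the product, and it expected the forming bond H8-C5 to be a little shorter than the breaking bond H8-C8. The hydrogen was expected to sit roughly midway between C8 and C5, and the transition state as a whole should be central.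

The calculation can now take up these questions one at a time, beginning with the two distances at the migrating hydrogen. The path starts from an H8-C8 distance of 1.10 Å at the reactant end of the path and ends with an H8-C5 distance of 1.10 Å at the product end of the path. The transition state has an H8-C5 distance of 1.45 Å at the transition state; the forecast of 1.40 Å for H8-C5 was 0.05 Å too short, which counts as a hit. On the bond being broken, the optimised structure has an H8-C8 distance of 1.43 Å; the forecast of 1.50 Å for H8-C8 was 0.07 Å too long, which counts as a hit. Placed side by side, H8-C5 at the transition state, 1.45 Å, and H8-C8, 1.43 Å, are about the same.

Distances are one measure of progress and bond orders are another. Turning to the second, by bond order is meant the Wiberg bond order in the IAO basis, by charge the IAO charge, at B3LYP-D3(BJ)/def2-SVP. The two bonds to H8 carry a bond order of 0.44 for H8-C5 at the transition state and a bond order of 0.46 for H8-C8. Along the carbon chain come a bond order of 1.40 for C8-C4 and a bond order of 1.54 for C6-C2. The remaining pair of chain bonds shows a bond order of 1.35 for C4-C6 and a bond order of 1.29 for C2-C5. Expressed as progress, H8-C5 stands at 48% of its change in bond order, and H8-C8 stands at 52% of its change in bond order. On average the two forming and breaking bonds stand at 50% of their change in bond order.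

The blind forecast that the transition state would be central holds: the saddle point is central. H8-C8 and H8-C5 are about equally far along at the transition state. The motion across the saddle can be read from the vibration: the transition state has a single imaginary frequency of 1566i cm-1. Of the stretching of the two forming and breaking bonds in the imaginary mode, H8-C5 makes up 49%. Of the stretching of the two forming and breaking bonds in the imaginary mode, H8-C8 makes up 51%. Along the path H8-C8 and H8-C5 change together, and the path runs in one stage.

The charges of the three atoms directly involved can be read in pairs. H8 carries 0.15 e on H8 at the reactant end of the path and then 0.14 e on H8 at the transition state. The donor carbon has -0.39 e on C8 at the reactant end of the path and then -0.35 e on C8 at the transition state. The receiving carbon has -0.14 e on C5 at the reactant end of the path and then -0.21 e on C5 at the transition state.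

The energies remain. Energies are given in electronic energy at ωB97M-V/def2-TZVP//B3LYP-D3(BJ)/def2-SVP in the gas phase, unless something else is named, and a barrier is counted from the reactant at its lowest located minimum. Between the two sides of the step, the calculation arrives at an 8.0 kcal/mol reaction energy in electronic energy between the separate, relaxed molecules of the two sides at ωB97M-V/def2-TZVP//B3LYP-D3(BJ)/def2-SVP in the gas phase. Two continuum media come next, one for each of two solvents. Going from the gas phase to the SMD (solvation model based on density) continuum model of toluene at B3LYP-D3(BJ)/def2-SVP, in electronic energy, moves the barrier, counted from the reactant at its lowest located minimum, by 0.6 kcal/mol, which counts as about the same. Going from the gas phase to the SMD (solvation model based on density) continuum model of acetonitrile at B3LYP-D3(BJ)/def2-SVP, in electronic energy, raises the barrier, counted from the reactant at its lowest located minimum, by 1.2 kcal/mol. For the climb itself, on the geometries optimised at B3LYP-D3(BJ)/def2-SVP, the saddle point's and those of the minima on both sides, the barrier in electronic energy above the reactant at its lowest located minimum in the gas phase comes to 43.7 kcal/mol at B3LYP-D3(BJ)/def2-SVP, 47.2 kcal/mol at B3LYP/6-31G(d), 45.1 kcal/mol at M06-2X/6-31G(d), 45.5 kcal/mol at ωB97X-D/def2-TZVP and 45.2 kcal/mol at ωB97M-V/def2-TZVP. The blind forecast of 37.0 kcal/mol for the barrier in electronic energy above the reactant at its lowest located minimum at ωB97M-V/def2-TZVP//B3LYP-D3(BJ)/def2-SVP in the gas phase was 8.2 kcal/mol too low.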